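`C/[N+:8]([CH2-:6])=[CH:4]\C#N.C[CH:1]=[CH2:9]>>C[N:8]1[CH2:6][CH2:9][C@H:1](C)[C@H:4]1C#N`

`C/[N+:8]([CH2-:6])=[CH:4]\C#N.CC(C)(C)[CH:1]=[CH2:9]>>CC(C)(C)[C@H:1]1[C@H:4](C#N)[N:8](C)[CH2:6][CH2:9]1`

One class holds both reactions shown: taken from left to right as drawn, either one is a 1,3-dipolar cycloaddition of an azomethine ylide to an alkene.

The single change between the two structures is one group: a methyl group in the methyl member, a tert-butyl group in the tert-butyl member. On the left-hand side of each reaction stand two molecules. One is the azomethine ylide, the same in both: N8 bears a methyl group and a positive formal charge, is doubly bonded to C4, which bears the cyano group, and is singly bonded to the methylene end C6, which has the negative formal charge. The other is the alkene, whose double bond joins C1 to the terminal carbon C9. On the right-hand side stands one molecule, with a ring of five atoms: N8, C6, C9, C1 and C4. Two bonds form in both reactions, C4-C1 and C6-C9. C1-C9 drops to a single bond, the carbon-nitrogen double bond of the ylide is a single bond in the ring, and both formal charges are gone. The changed group stands directly on C1, an atom whose bonds change: on the left-hand side C1 is an alkene carbon, on the right-hand side the ring carbon bonded to C4 and C9.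

The reaction energies compared come from the single level B3LYP-D3(BJ)/def2-SVP, for the gas phase; two reaction energies within 1.0 kcal/mol of each other are too close to call; otherwise the more negative one is named as the lower; structures are not part of the comparison: reactants and products are those of B3LYP-D3(BJ)/def2-SVP, and so are the harmonic frequencies; either member's reaction energy is a difference between the separate, relaxed molecules of the two sides: right-hand side less left-hand side; free energy is meant at 298.15 K, with each molecule as an ideal gas at 1 atm; both reactions join two molecules into one; the entropy lost with the free motion of two molecules enters only the free energy, with a plus sign.

The reaction energies in electronic energy are -57.7 kcal/mol (the methyl member) and -56.9 kcal/mol (the tert-butyl member): too close to call, the difference being 0.8 kcal/mol.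

In free energy the methyl member shows a reaction energy of -39.3 kcal/mol, the tert-butyl member one of -37.8 kcal/mol; the methyl member's reaction energy is the lower of the two, by 1.5 kcal/mol.

The tert-butyl member's reaction energy less the methyl member's equals the energy of an exchange on paper, in which the tert-butyl member's reaction runs forwards and the methyl member's backwards.

From electronic energy to free energy, +18.4 kcal/mol is the shift of the methyl member's reaction energy and +19.1 kcal/mol that of the tert-butyl member's; the difference was +0.8 kcal/mol and becomes +1.5 kcal/mol: a change of 0.7 kcal/mol.

Within the class (381 counted pairs from 354 reactions), the median sizes are 18.6 kcal/mol for the shift of a reaction energy and 0.5 kcal/mol for the change of a difference; in eight pairs out of ten the change stays at 1.0 kcal/mol or less; ranking is possible in electronic energy for 298 pairs: in free energy the ranking comes out the same in 278, opposite in none, too close to call in 20; this pair was itself counted.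

If the pair is a new one of this class, take the difference in free energy to be its value in electronic energy: within 1.0 kcal/mol of that value eight times out of ten; of the 298 ranked pairs the ranking survives in 278; one reaction energy alone shifts by 18.6 kcal/mol in the median, at least double the 0.5 kcal/mol of a difference; what is measured is the change of the kind of energy, not the error of the harmonic treatment.

This pair: a change of 0.7 kcal/mol in the difference, within the 1.0 kcal/mol that covers eight pairs in ten; and a ranking is possible in free energy (the methyl member lower) but not in electronic energy.

How often such an estimate holds was counted on some computed cases of the class; for further cases it may hold less often.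

With the geometries unchanged, a better level, ωB97M-V/def2-TZVP, gives electronic reaction energies of -65.2 kcal/mol for the methyl member and -64.8 kcal/mol for the tert-butyl member.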